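`Cl[C:1]#[N+:8][O-:7].COC(=O)[C:4](SC)=[CH2:2]`

Two bonds have to be made in this cycloaddition, C1-C4 and O7-C2, and no bond of the drawn structures is broken outright. The three-atom partner is `Cl[C:1]#[N+:8][O-:7]`, in which C1 carries the chlorine and is triply bonded to N8, and N8 carries the formal positive charge beside the negatively charged O7. The two-atom partner is `COC(=O)[C:4](SC)=[CH2:2]`, whose C4 bears both the methylthio group and the methyl ester group, while C2 is an unsubstituted methylene end. In the product `COC(=O)[C@@:4]1(SC)[C:1](Cl)=[N:8][O:7][CH2:2]1` the substituted carbon C4 is joined to C1 and the methylene carbon C2 to O7, so a five-membered heterocycle closes. As drawn, C1-N8 drops to a double bond and C4-C2 drops to a single bond. The reacting atoms form a ring of five atoms at the transition state, and the ester carbonyl group there is s-cis to the reacting C4-C2 double bond.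

The drawn structures leave several things open. Where do the two pairs of atoms stand near the start of the bond changes, and what is the energy there? How high is the barrier, and where on the path does the transition state lie? Do the two new bonds change together or one after the other?

Two conventions are needed for what comes next. For the energies, the level is B3LYP-D3(BJ)/def2-SVP in the gas phase and the energies are given in electronic energy, unless something else is named; a barrier is counted from the complex of the two partners. For the bonds, by bond order is meant the Wiberg bond order in the IAO basis.

The place to begin is the reactant end of the path, with attention to the two separations that are to become bonds. In the calculation, 4% into the stretch of the path in which the bonds change, the electronic energy at B3LYP-D3(BJ)/def2-SVP in the gas phase stands at 8.2 kcal/mol above the complex of the two partners; C1-C4 is 2.61 Å long (bond order 0.05), O7-C2 is 2.50 Å long (0.07).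

The next thing to locate is the top of the profile. According to the computed path, the transition state lies at 33% of the stretch of the path in which the bonds change. The calculation gives a barrier of 13.5 kcal/mol in electronic energy above the complex of the two partners at B3LYP-D3(BJ)/def2-SVP in the gas phase. A single-point evaluation on the same geometry yields a barrier of 16.0 kcal/mol in electronic energy above the complex of the two partners at ωB97M-V/def2-TZVP//B3LYP-D3(BJ)/def2-SVP in the gas phase.

Beyond the saddle point the same two contacts remain the quantities to watch, now on the product side, where the carbon-carbon and the oxygen-carbon distances can be set beside their bond orders. On this side of the path, 77% into the stretch of the path in which the bonds change, the electronic energy at B3LYP-D3(BJ)/def2-SVP in the gas phase stands at 10.4 kcal/mol below the complex of the two partners; C1-C4 is 1.81 Å long (bond order 0.75), O7-C2 is 1.79 Å long (0.74).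

What remains is the question of sequence, which concerns a bond at the substituted carbon C4 and a bond at the methylene carbon C2. On this matter the computed bond orders are explicit: along the path O7-C2 and C1-C4 change together.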